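Of the bonds to be made and broken in `C[C:3]1(C)[S:1][CH:8]=[CH:5][CH:2]=[C:9]1c1ccc([N+](=O)[O-])cc1>>C[C:3](C)=[C:9](c1ccc([N+](=O)[O-])cc1)/[CH:2]=[CH:5]\[CH:8]=[S:1]`, one is broken outright, S1-C3; every other change is a change of order between atoms already joined.

As drawn, from left to right, this step is a six-electron ring opening of a 2H-thiopyran, in which the bond from sulfur to the saturated ring carbon breaks, to an open-chain thiocarbonyl compound with a cis middle double bond.

The reactant is a six-membered ring that runs S1, C3, C9, C2, C5, C8 and back to S1, with sulfur as its one heteroatom. S1 carries two single bonds, one to C3 and one to C8. C3 bears two methyl groups and is bonded to C9 as well as to S1, which leaves it without hydrogen. The ring has two carbon-carbon double bonds, C9-C2 and C5-C8, joined through the single bond C2-C5, and the sulfur stands at the C8 end of this diene. C9, the diene carbon next to C3, bears a phenyl ring with a nitro group in the para position. C2, C5 and C8 each bear one hydrogen.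

With S1-C3 broken, the ring is gone and the six former ring atoms make an open chain with C3 and S1 at its ends. S1-C8 rises to a double bond, which makes S1 a terminal thiocarbonyl sulfur on C8. C3-C9 rises to a double bond, between the carbon with the two methyl groups and the carbon with the nitrophenyl group. C2-C5 rises to a double bond in the middle of the chain, and C9-C2 and C5-C8 each drop to a single bond.

In this class one molecule passes through the saddle point; level, geometries and harmonic frequencies: B3LYP-D3(BJ)/def2-SVP; an ideal gas, 298.15 K, 1 atm; barriers count from the reactant at its lowest located minimum. A Gibbs free energy of activation adds to the electronic barrier the changes in zero-point energy, thermal enthalpy and, times minus the temperature, entropy. In free energy the barrier of this step reads 21.3 kcal/mol, in electronic energy 23.8 kcal/mol: they differ by the correction, -2.5 kcal/mol. One molecule keeps its translation and nearly all its rotation: the entropy term alone comes to -1.2 kcal/mol. -1.6 kcal/mol is the median correction over 53 of the class's steps, and -2.2 kcal/mol to -1.4 kcal/mol holds four in five of them; the step told here lies under that range. With only the electronic barrier of a further step in hand: take off 1.6 kcal/mol, keep 0.6 kcal/mol as margin; at least four of five counted steps lay inside. Here: 22.2 kcal/mol with the median correction, 21.3 kcal/mol by the calculation: 0.9 kcal/mol apart, outside the margin. With the geometries unchanged, a better level, ωB97M-V/def2-TZVP, gives this step an electronic barrier of 31.6 kcal/mol.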